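Two drawn structures frame the question: `FC(F)(F)[N+:4]([CH-:8][CH:2]=[CH2:7])=[CH2:3]>>FC(F)(F)[N:4]1[CH:8]=[CH:2][CH2:7][CH2:3]1`. The one bond to be made is C3-C7, joining the two methylene ends of the chain. Nothing is broken outright. In the drawing N4-C3 drops to a single bond, C2-C7 drops to a single bond, and C8-C2 rises to a double bond. The formal charges on N4 and C8 vanish, and the trifluoromethyl group stays on N4. The product holds a five-membered ring.

The step drawn here, read from left to right, is a 1,5-electrocyclisation of a C-vinyl azomethine ylide.

How high is the saddle point on the way to that ring? How far does the figure move from one kind of energy to the next? And how far does it move from one level to another on the same geometries?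

Unless something else is named, an energy here is an electronic energy at ωB97M-V/def2-TZVP on geometries from B3LYP-D3(BJ)/def2-SVP in the gas phase, and a barrier is counted from the reactant at its lowest located minimum. On the way to C3-C7 the reactant meets a barrier of 4.7 kcal/mol in electronic energy above the reactant at its lowest located minimum at ωB97M-V/def2-TZVP//B3LYP-D3(BJ)/def2-SVP in the gas phase. All the figures that come now describe one and the same saddle point, and the bare electronic energy is where they start.

Zero-point energy is the vibrational energy that a molecule retains even in its lowest vibrational state. With that term the step shows a barrier of 4.6 kcal/mol in electronic energy with zero-point energy above the reactant at its lowest located minimum at ωB97M-V/def2-TZVP//B3LYP-D3(BJ)/def2-SVP in the gas phase. Enthalpy is the next kind of energy, and here the step has a barrier of 4.0 kcal/mol in enthalpy above the reactant at its lowest located minimum at ωB97M-V/def2-TZVP//B3LYP-D3(BJ)/def2-SVP in the gas phase. Free energy comes in several forms, which differ in the treatment of low modes and in the standard state. In the harmonic treatment the step has a barrier of 5.4 kcal/mol in free energy (harmonic, 1 atm) above the reactant at its lowest located minimum at ωB97M-V/def2-TZVP//B3LYP-D3(BJ)/def2-SVP in the gas phase. With the low modes treated after Grimme, the step has a barrier of 5.1 kcal/mol in free energy (low modes after Grimme, 1 atm) above the reactant at its lowest located minimum at ωB97M-V/def2-TZVP//B3LYP-D3(BJ)/def2-SVP in the gas phase. The other standard state brings two further figures. The harmonic form gives a barrier of 5.4 kcal/mol in free energy (harmonic, 1 M) above the reactant at its lowest located minimum at ωB97M-V/def2-TZVP//B3LYP-D3(BJ)/def2-SVP in the gas phase, and the form after Grimme gives a barrier of 5.1 kcal/mol in free energy (low modes after Grimme, 1 M) above the reactant at its lowest located minimum at ωB97M-V/def2-TZVP//B3LYP-D3(BJ)/def2-SVP in the gas phase.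

Now the geometries stay fixed and the level changes. The barrier in electronic energy above the reactant at its lowest located minimum in the gas phase, always with the saddle point and the minima on both sides as optimised at B3LYP-D3(BJ)/def2-SVP, comes to 6.3 kcal/mol at B3LYP-D3(BJ)/def2-SVP, 5.6 kcal/mol at M06-2X/6-311+G(d,p), 5.3 kcal/mol at ωB97X-D/6-311+G(d,p), 5.4 kcal/mol at ωB97X-D/def2-SVP and 4.7 kcal/mol at ωB97M-V/def2-TZVP. Two of these levels can be set against the level of the geometries. Going from B3LYP-D3(BJ)/def2-SVP to M06-2X/6-311+G(d,p)//B3LYP-D3(BJ)/def2-SVP, in electronic energy in the gas phase, moves the barrier, counted from the reactant at its lowest located minimum, by 0.7 kcal/mol, which counts as about the same. Likewise, going from B3LYP-D3(BJ)/def2-SVP to ωB97X-D/def2-SVP//B3LYP-D3(BJ)/def2-SVP, in electronic energy in the gas phase, moves the barrier, counted from the reactant at its lowest located minimum, by 0.9 kcal/mol, which counts as about the same.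

Where does the step lead? The step has a reaction energy in electronic energy between the minima at the two ends of the path at B3LYP-D3(BJ)/def2-SVP in the gas phase that comes to -49.8 kcal/mol. The step shows a reaction energy in electronic energy between the minima at the two ends of the path at ωB97M-V/def2-TZVP//B3LYP-D3(BJ)/def2-SVP in the gas phase that comes to -58.5 kcal/mol.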